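`[Cu:4]<-1(<-[CH2:1]=[CH:5]1Cn1c(C)cs/c1=N\N=C\c1ccc(s1)[N+](=O)[O-])([B:3]1OC(C)(C(C)(C)O1)C)<-[P:2](C)(C)c1ccccc1`

On both sides of this step the long tail stays untouched: a nitrothiophene, joined through an azine chain to a methylthiazole ring, whose ring nitrogen carries the methylene leading to C5. The pinacol ring on B3 stays as well, and P2 remains on copper. Here is the step, a boryl copper alkene complex going over to an alkyl copper: `[Cu:4]<-1(<-[CH2:1]=[CH:5]1Cn1c(C)cs/c1=N\N=C\c1ccc(s1)[N+](=O)[O-])([B:3]1OC(C)(C(C)(C)O1)C)<-[P:2](C)(C)c1ccccc1>>[Cu:4]([C@@H:5](Cn1c(cs/c1=N\N=C\c1sc([N+](=O)[O-])cc1)C)[CH2:1][B:3]1OC(C)(C(C)(O1)C)C)<-[P:2](c1ccccc1)(C)C`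

The step is an insertion of an alkene into a copper-boron bond that leaves copper on the inner carbon.

Start with the metal. In the first drawing Cu4 holds B3 of the pinacol ring and, side-on, the terminal alkene with its carbons C1 and C5. In the starting complex Cu4 bears dimethylphenylphosphine. The atoms to watch are Cu4, B3, C1 and C5; everything else rides along. In the drawing C1-B3 forms, and Cu4-B3 and Cu4-C1 break. In the second drawing C5 is an alkyl carbon on copper, C1 is a methylene carrying the pinacol boron, and one configuration is drawn at C5. The direction of addition was fixed by the drawing and not found by the calculation, and the direction with Cu4 on C1 is not part of this account. No other reactive group of the molecule was tried. All three points were computed as singlets.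

The source of both energies and geometries is a neural network potential named OrbMol v2; OrbMol v2 aims to copy ωB97M-V/def2-TZVPD, and a small network trained at that level on similar steps corrected both geometries and energies.

Now the drawing leaves some things open. Does copper let go of boron on the way to the saddle point? Does it keep its hold on C1 at that stage? How far has the alkene stretched by then? What does the climb cost, and what comes back afterwards?

Take the boron end first. Cu4-B3 is 2.03 Å at the start and 2.09 Å at the saddle point. Then look at the alkene itself. At the transition state C5-C1 is 1.48 Å; it is 1.38 Å at the start and 1.55 Å at the end. Cu4-C1 reads 2.01 Å at the saddle point, against 2.05 Å at the start and 3.05 Å at the end. The other alkene carbon stays on the metal through all three points. At the start Cu4-C5 is 2.11 Å, at the transition state 2.01 Å, at the end 1.97 Å. Look also at the phosphorus, which remains on copper throughout. Cu4-P2 measures 2.17 Å in the transition state, against 2.26 Å at the start and 2.22 Å at the end. The new bond between carbon and boron completes the picture. C1-B3 is 1.56 Å at the end. The saddle-point length of C1-B3 is left out, as the method fixes it less well.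

Last come the energies. Gas-phase electronic energy is meant, measured from the starting form. The step takes a climb of 13.3 kcal/mol to the saddle point. One initial conformer underlies the barrier. The second minimum sits 18.2 kcal/mol below the first, and the profile carries a return barrier of 31.5 kcal/mol.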